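`CS[C@]1(C)C[C@H:1]2[C:3](=O)[O:2][C@@H:9]1[CH:6]=[CH:5]2`

C9 carries the ring oxygen O2 and stands next to a quaternary carbon that bears a methylthio group and a methyl group. C1 carries the carbonyl carbon C3 and stands next to a ring methylene, which joins it to that same quaternary carbon. C5 and C6 share a double bond, with C5 bonded to C1 and C6 bonded to C9. The step as drawn is `CS[C@]1(C)C[C@H:1]2[C:3](=O)[O:2][C@@H:9]1[CH:6]=[CH:5]2>>O=[C:3]=[O:2].CS[C@]1(C)C[CH:1]=[CH:5][CH:6]=[CH:9]1`. The step drawn here, read from left to right, is a retro-Diels-Alder loss of carbon dioxide from the bicyclic adduct of a 2-pyrone and an alkene.

Which bonds must change? C1-C3 and C9-O2 break. C1-C5 rises to a double bond, and so does C6-C9. O2-C3 rises to a double bond too, and C5-C6 drops to a single bond.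

What would one expect from these structures? The forecaster reasoned that the two cleavages and the new double bonds would belong to one motion. It concluded that one transition state should be crossed in a single stage. The forecaster expected C9-O2 to stretch first because lone pairs on O2 would assist the cleavage and C9 would pass partial positive character to the C5-C6 double bond. C1-C3 was expected to follow in the same stage because its cleavage should become easy only once the departing fragment had partly formed. The forecaster reasoned that the strongly favourable formation of carbon dioxide and a conjugated diene would put the transition state in a central position. It thought that the loss of two single bonds would demand a barrier that the developing double bonds should only partly repay.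

Now to the path itself. The setting, unless another is named: electronic energy, B3LYP-D3(BJ)/def2-SVP, the gas phase, with a barrier measured from the minimum at the reactant end of the path. The bond orders are of Wiberg's kind, in the IAO basis. The atoms to watch are C1, C3, C9 and O2: the point at 1% of the stretch of the path in which the bonds change has an electronic energy at B3LYP-D3(BJ)/def2-SVP in the gas phase of 7.3 kcal/mol above the minimum at the reactant end of the path, with 1.53 Å for C1-C3 (bond order 0.92), 1.62 Å for C9-O2 (0.81).

Where does the transition state lie? The transition state is reached at 50% of the stretch of the path in which the bonds change. The blind forecast that the transition state would be central holds: early or late is judged here by the bond orders: on average the two breaking bonds have come 52% of their way at the transition state (early under 40%, late over 60%), which makes it central; the place on the way, in per cent of the stretch, is a second measure.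

How high is it? The climb comes out as a barrier of 35.2 kcal/mol at ωB97M-V/def2-TZVP//B3LYP-D3(BJ)/def2-SVP in the gas phase, in electronic energy, above the minimum at the reactant end of the path. Beside it stands a barrier of 27.4 kcal/mol at B3LYP-D3(BJ)/def2-SVP in the gas phase, in electronic energy, above the minimum at the reactant end of the path. The blind forecast of 32.0 kcal/mol for the barrier in electronic energy above the minimum at the reactant end of the path at B3LYP-D3(BJ)/def2-SVP in the gas phase came out 4.6 kcal/mol too high.

Do C1-C3 and C9-O2 change together or one after the other? The blind forecast that C9-O2 would change before C1-C3 along the path holds: along the path C9-O2 changes before C1-C3. C9-O2 reaches half of its change at 35% of the stretch of the path in which the bonds change, while C1-C3 reaches half of its change at 62% of that stretch. C9-O2 is further along than C1-C3 at the transition state.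

How many stages does the path have? The blind forecast that the path would run in one stage holds: the path runs in one stage.

What remains of C1-C3 and C9-O2 at the close of the stretch? Here the calculation places the point at 97% of the stretch of the path in which the bonds change has an electronic energy at B3LYP-D3(BJ)/def2-SVP in the gas phase of 8.1 kcal/mol above the minimum at the reactant end of the path, with 2.36 Å for C1-C3 (bond order 0.09), 2.51 Å for C9-O2 (0.02).

The point at 97% of that stretch is not the path's end: its energy stands 21.2 kcal/mol above the minimum at the product end of the path. The calculation gives a reaction energy of -13.1 kcal/mol at B3LYP-D3(BJ)/def2-SVP in the gas phase, in electronic energy, between the minima at the two ends of the path.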